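`C=C/C=C/[c:1]1o[cH:8][cH:3][cH:7]1.COC(=O)[CH:4]=[CH2:6]`

The ring in which the bonds change has six atoms, C1, C7, C3, C8, C4 and C6, and the step is drawn as `C=C/C=C/[c:1]1o[cH:8][cH:3][cH:7]1.COC(=O)[CH:4]=[CH2:6]>>C=C/C=C/[C@:1]12O[C@H:8]([CH:3]=[CH:7]1)[C@@H:4](C(=O)OC)[CH2:6]2`. Partner A is `C=C/C=C/[c:1]1[cH:7][cH:3][cH:8]o1`, which bears C1, C3, C7 and C8, and partner B is `[CH2:6]=[CH:4]C(=O)OC`, which bears C4 and C6.

The step drawn here, read from left to right, is a Diels-Alder reaction.

What has to change along this ring? Two bonds form, C1-C6 and C8-C4. C7-C3 rises to a double bond, while C1-C7, C3-C8 and C6-C4 each drop to a single bond. The ring oxygen stays bonded to C1 and C8. Next to the reacting atoms, C1 carries the butadienyl chain, C4 carries the methoxycarbonyl group, and C6 is a methylene end. With substituents this different at the two termini, how do the two new bonds compare at the transition state?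

The optimised structure has 2.02 Å for C1-C6 and 2.12 Å for C8-C4 at the transition state. The finished bonds come to C1-C6 at 1.58 Å at the product end of the path and C8-C4 at 1.58 Å.

How far has each bond come in its bond order? Charges are IAO charges and bond orders are Wiberg bond orders in the IAO basis, at B3LYP-D3(BJ)/def2-SVP. C1-C6 stands at 53% of its change in bond order at the transition state, and C8-C4 stands at 47% of its change in bond order. The pair has a synchronicity of 0.93 at the transition state. The remaining bonds of the ring also carry the change, with a C7-C3 bond order of 1.63 at the transition state, a C1-C7 bond order of 1.18 and a C6-C4 bond order of 1.34.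

Where on the path does this structure lie? The transition state is central, and along the path the bonds change in one stage. The transition state is exo.

Which partner gives electrons on the way there? Partner A has given up 0.14 e of charge at the transition state, and partner B has taken up 0.14 e of charge at the transition state. The frontier orbitals of the separate molecules speak to the same question: the gap from the HOMO of partner A to the LUMO of partner B at B3LYP-D3(BJ)/def2-SVP, 4.1 eV, is smaller than the gap from the HOMO of partner B to the LUMO of partner A at B3LYP-D3(BJ)/def2-SVP, 6.1 eV.

What does it cost to bend each partner into shape? Here the level is M06-2X/def2-TZVP//B3LYP-D3(BJ)/def2-SVP in the gas phase, energies are told in free energy (harmonic, 1 M) and a barrier is measured from the separated molecules, save where something else is named. For the bending itself, the electronic distortion energy of partner B at B3LYP-D3(BJ)/def2-SVP in the gas phase, 14.6 kcal/mol, is smaller than that of partner A, 26.6 kcal/mol. Once the two distorted partners meet, the calculation finds an electronic interaction energy of -21.9 kcal/mol between the two distorted partners at the transition state at B3LYP-D3(BJ)/def2-SVP in the gas phase.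

How high is the barrier, then? The climb comes out as a 33.7 kcal/mol barrier at M06-2X/def2-TZVP//B3LYP-D3(BJ)/def2-SVP in the gas phase, in free energy (harmonic, 1 M), above the separated molecules.

And where does the step end? Its end point lies at a 9.8 kcal/mol reaction energy at M06-2X/def2-TZVP//B3LYP-D3(BJ)/def2-SVP in the gas phase, in free energy (harmonic, 1 M), between the separate, relaxed molecules of the two sides.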